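Let us start with what is drawn on the board, `C[N:7](CN)[CH2:5][NH2:1]`. N7 is a tertiary nitrogen: it carries a methyl group, an aminomethyl group, and C5. C5 in turn carries the amino nitrogen N1 and the hydrogen H5. On the product side we see two molecules, `[NH2+:1]=[CH-:5]` and `C[NH:7]CN`. To get there, C5-N7 breaks, C5-H5 breaks, and N7-H5 forms. H5, C5 and N7 are the three atoms that close the ring of the transition state. The fragment that leaves keeps only C5 and N1, drawn with a formal negative charge on carbon and a formal positive charge on nitrogen.

What would one expect from the structures alone? The forecaster reasoned that the reverse step, the two fragments recombining, should meet almost no obstacle of its own. It reasoned that the forward barrier should therefore be close to the whole cost of giving up two bonds for one. On the same grounds the forecaster concluded that the transition state should be late. For the sequence, the forecaster pictured the reverse as proton abstraction and then collapse of an ion pair. Run forward, it expected C5-N7 to change before C5-H5, and it expected N7 to pull H5 off C5 in a second phase. The forecaster thus expected a path in two stages over one saddle.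

Now we walk along the path. We write two conventions on the board: barriers are counted from the minimum at the reactant end of the path; unless something else is named they are given in electronic energy, in the gas phase, at B3LYP-D3(BJ)/def2-SVP; and charges are IAO charges and bond orders are Wiberg bond orders in the IAO basis.

We begin near the reactant end and look at the three sides of the triangle. The calculation gives that 3% into the stretch of the path in which the bonds change, the electronic energy at B3LYP-D3(BJ)/def2-SVP in the gas phase stands at 21.1 kcal/mol above the minimum at the reactant end of the path; N7-H5 is 2.27 Å long (bond order 0.00), C5-H5 is 1.09 Å long (0.95), C5-N7 is 1.83 Å long (0.79).

Where does the top of the climb lie? In the calculation the transition state comes at 40% of the stretch of the path in which the bonds change. On the position of the saddle: the blind forecast that the transition state would be late does not hold: judged by how far the bond changes have come, the transition state is early.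

How high is it? The calculation gives a barrier of 65.7 kcal/mol in electronic energy above the minimum at the reactant end of the path at B3LYP-D3(BJ)/def2-SVP in the gas phase. On the same geometries the second functional gives a barrier of 72.1 kcal/mol in electronic energy above the minimum at the reactant end of the path at ωB97M-V/def2-TZVP//B3LYP-D3(BJ)/def2-SVP in the gas phase. On the height: the blind forecast of 62.0 kcal/mol for the barrier in electronic energy above the minimum at the reactant end of the path at B3LYP-D3(BJ)/def2-SVP in the gas phase was 3.7 kcal/mol too low.

Next we ask how the three bonds stand relative to one another at the saddle. According to the calculation, at the transition state, C5-H5 is less advanced than C5-N7, and at the transition state, N7-H5 is less advanced than C5-N7. Along the whole stretch we can mark where each bond reaches its midpoint: C5-N7 is half changed at 40% of the stretch of the path in which the bonds change, C5-H5 is half changed at 43% of that stretch, and N7-H5 is half changed at 43% of that stretch. On the sequence: the blind forecast that C5-N7 would change before C5-H5 along the path stays open: the calculation does not settle it.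

Past the saddle, the thing to look at is where H5 now sits between C5 and N7, and what remains between C5 and N7. The calculation gives that 50% into the stretch of the path in which the bonds change, the electronic energy at B3LYP-D3(BJ)/def2-SVP in the gas phase stands at 59.7 kcal/mol above the minimum at the reactant end of the path; N7-H5 is 1.07 Å long (bond order 0.66), C5-H5 is 1.49 Å long (0.26), C5-N7 is 2.30 Å long (0.27).

That leaves the question of how the path is shaped as a whole, and here the blind forecast that the path would run in two stages does not hold: the path runs in one stage.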